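`CC[C@:6]1(C=O)[CH2:2][C:8](=O)[O:3]1`

Which of the bonds C2-C6, O3-C8, C2-C8 and C6-O3 have to be made or broken in `CC[C@:6]1(C=O)[CH2:2][C:8](=O)[O:3]1>>CC[C:6](C=O)=[O:3].O=[C:8]=[CH2:2]`?

As drawn, from left to right, this step is a [2+2] cycloreversion of a beta-lactone to a ketene and a carbonyl compound.

What is the reactant? `CC[C@:6]1(C=O)[CH2:2][C:8](=O)[O:3]1` has a four-membered ring, closed by C6, C2, C8 and O3. The ring holds an ester linkage: C8 is a carbonyl carbon, with its carbonyl oxygen outside the ring and a single bond to the ring oxygen O3. O3 is bonded to C8 on one side and to C6 on the other. C2, a methylene carbon, links C6 to C8.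

What sits at the reacting atoms? Beyond its ring bonds to C2 and O3, C6 bears an ethyl group and a formyl group. These four different neighbours make C6 a stereocentre, and the drawing gives it a defined configuration. C2 carries two hydrogens and no substituent. C8 carries its carbonyl oxygen.

Which bonds are lost? C2-C6 breaks, and O3-C8 breaks. These two ring bonds lie opposite each other, so the ring comes apart into two fragments: one holds C6 and O3, the other holds C2 and C8.

What is new in each fragment? C6-O3 rises to a double bond, and C2-C8 rises to a double bond. In `CC[C:6](=[O:3])C=O`, C6 is a carbonyl carbon bearing the ethyl and formyl groups, so two carbonyl groups stand side by side, and C6 is no longer a stereocentre. In `[CH2:2]=[C:8]=O`, C8 carries two double bonds, one to C2 and one to its carbonyl oxygen, and C2 is a methylene end.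

Barriers from the reactant at its lowest located minimum, in electronic energy, in the gas phase, on geometries optimised at B3LYP-D3(BJ)/def2-SVP.

This step's barrier reads 52.7 kcal/mol at B3LYP/def2-SVP and 52.1 kcal/mol at B3LYP-D3(BJ)/def2-SVP, a move by -0.6 kcal/mol. Over 161 steps of the class, computed alike, that change has a median of -0.6 kcal/mol; its middle eight tenths run from -1.1 kcal/mol to 0.0 kcal/mol: this step lies inside that span. The barrier at B3LYP/def2-SVP with the class's median added came within 0.6 kcal/mol of the barrier at B3LYP-D3(BJ)/def2-SVP in eight of ten or more of these steps: allow for as much on a next step of the class. Tried on this step: 52.1 kcal/mol expected, 52.1 kcal/mol found at B3LYP-D3(BJ)/def2-SVP: off by 0.0 kcal/mol, inside the allowance.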